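The bonds to be made and broken are read from the reaction as drawn: `COc1ccc([C:5]#[N+:9][CH2-:3])cc1.C[C:7]#[CH:2]>>COc1ccc([C:5]2=[N:9][CH2:3][C:7](C)=[CH:2]2)cc1`. The step drawn here, read from left to right, is a 1,3-dipolar cycloaddition of a nitrile ylide to an alkyne. The left side holds two molecules. In the ylide `[CH2-:3][N+:9]#[C:5]c1ccc(OC)cc1`, C5 carries a para-methoxyphenyl group, N9 bears a formal positive charge and the methylene carbon C3 bears a formal negative charge. The other molecule is propyne, `[CH:2]#[C:7]C`, with a hydrogen on the terminal carbon C2 and a methyl group on C7. The right side holds one molecule, `COc1ccc([C:5]2=[N:9][CH2:3][C:7](C)=[CH:2]2)cc1`, which has a five-membered ring and no formal charges. Two bonds form. The new bond C5-C2 joins the aryl-bearing carbon of the ylide to the hydrogen-bearing carbon of the alkyne. The new bond C3-C7 joins the methylene carbon of the ylide to the methyl-bearing carbon of the alkyne. No pair of atoms bonded on the left stands apart on the right, and no bond breaks in the drawing. C2-C7 is a triple bond on the left and a double bond on the right. The carbon-nitrogen triple bond of the ylide appears as a carbon-nitrogen double bond in the product. The ring consists of C5, N9, C3, C7 and C2. Each reaction energy is the difference between the separate, relaxed molecules of the two sides: what the product side has, less what the reactant side has; the geometries, the harmonic frequencies and the energies all come from one level, B3LYP-D3(BJ)/def2-SVP in the gas phase; the class is one in which two molecules become one; free energies are for ideal gases at 298.15 K, each species at 1 atm. This step has an electronic reaction energy of -91.8 kcal/mol; in free energy it stands at -73.8 kcal/mol: a correction of +18.0 kcal/mol. By itself the entropy term is +13.8 kcal/mol: of two molecules' translation and rotation only one molecule's is left in the product; zero-point energy and thermal enthalpy make up the other +4.2 kcal/mol of the correction. Taking every class together, over 22,021 computed steps in which two molecules become one, none larger than 28 non-hydrogen atoms, the correction has a median of +18.1 kcal/mol, and four in five lie between +16.1 kcal/mol and +19.7 kcal/mol; for a similar step of a class not counted here: add 18.1 kcal/mol to its electronic reaction energy; margin 2.0 kcal/mol. That margin comes from the classes counted, most of them cycloadditions, and does not hold for every class: many steps that join two molecules add only about 15 kcal/mol. Narrowed to this class (296 counted steps) the median correction is +19.5 kcal/mol and four in five fall between +18.7 kcal/mol and +20.5 kcal/mol; this step lies under that range. On a further step of the class the estimate of the reaction energy in free energy is its electronic reaction energy plus 19.5 kcal/mol, give or take 1.0 kcal/mol, as far as that range reaches from the median; the margins told here describe the correction's spread, not the reaction energy's accuracy. This step by the coarser rule: -73.7 kcal/mol, against -73.8 kcal/mol from the calculation, a gap of 0.1 kcal/mol, inside that rule's margin of 2.0 kcal/mol. The class's rule, worked likewise: -91.8 kcal/mol plus 19.5 kcal/mol gives -72.3 kcal/mol, 1.5 kcal/mol from the computed -73.8 kcal/mol, outside the class's margin of 1.0 kcal/mol; of the two the rule by the count of molecules lands nearer.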